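Which bonds have to be made and broken in `CC[C:8]#[N+:7][CH2-:2].C/[N:5]=[CH:9]/CC(F)F>>CC[C:8]1=[N:7][CH2:2][N:5](C)[C@H:9]1CC(F)F`?

Two bonds have to be made, C8-C9 and C2-N5, and as drawn none is broken. The step drawn here, read from left to right, is a 1,3-dipolar cycloaddition of a nitrile ylide to an imine. The left side holds two molecules. The ylide `[CH2-:2][N+:7]#[C:8]CC` has a methylene carbon, C2, with the formal negative charge, bonded to N7, which has the formal positive charge and a triple bond to C8; C8 bears an ethyl group. The imine `C/[N:5]=[CH:9]/CC(F)F` has a double bond between C9 and N5; N5 bears a methyl group, and C9 bears one hydrogen and a difluoroethyl group whose end carbon holds both fluorine atoms. The right side is one molecule, `CC[C:8]1=[N:7][CH2:2][N:5](C)[C@H:9]1CC(F)F`, a neutral five-membered ring of C8, N7, C2, N5 and C9. In it C9-N5 drops to a single bond, and the carbon-nitrogen triple bond of the ylide is a double bond between C8 and N7. N5 has three single bonds, to C2, to C9 and to its methyl group, and C2 stands between the two nitrogens. C9 is a stereocentre, drawn with one configuration.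

Only the level of the energy changes: the geometries are those of B3LYP-D3(BJ)/def2-SVP; a reaction energy is the difference between the separate, relaxed molecules of the two sides; the comparison is of electronic energies in the gas phase. This step's reaction energy reads -65.3 kcal/mol at B3LYP-D3(BJ)/def2-SVP and -69.3 kcal/mol at ωB97M-V/def2-TZVP; that is a shift of -4.0 kcal/mol. Among the 45 steps counted for this class, the median shift is -4.8 kcal/mol, with eight of ten between -5.6 kcal/mol and -3.9 kcal/mol; among those counted, this step lies inside that span. Given a further step of the class, take 4.8 kcal/mol off the value at B3LYP-D3(BJ)/def2-SVP, and the result estimates its reaction energy at ωB97M-V/def2-TZVP, give or take 0.9 kcal/mol, that span's farthest reach from its median; it is the shift's spread that the margin measures: how near either level comes to the true value is another matter. Worked on this step, -65.3 kcal/mol less 4.8 kcal/mol makes -70.1 kcal/mol, against -69.3 kcal/mol at ωB97M-V/def2-TZVP; 0.8 kcal/mol apart, inside the margin.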